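On seeing the open chain `C/[N:5]=[C:4](/N)[N:7]=[C:2](C)C` and the ring `C[N:5]1[C:2](C)(C)[N:7]=[C:4]1N`, the forecaster thought of a thermal ring closure in which a chain of four atoms folds onto itself. As drawn, one new bond is needed: C2-N5 forms, and the reacting atoms N5, C4, N7 and C2 become a ring of four. In the drawn product C2-N7 drops to a single bond, C4-N7 rises to a double bond, and C4-N5 drops to a single bond. C4 keeps its amino group outside the ring, and C2 keeps its two methyl groups.

The forecaster reasoned that a small ring holding a double bond would be costly to build. It expected the step to run uphill in energy. From this the forecaster inferred that the transition state should look like the product, and that the new bond should already be short there. The forecaster argued that the lone pair on N5 could reach C2 directly, which is probably mistaken, since in the drawn Z isomer that lone pair points away from C2. It thought that the amino group on C4 would make N5 a better nucleophile, and, mistakenly, that the methyl groups would make C2 more electrophilic, when as donors they make it less so. These assumed effects were expected to soften the barrier, but the forecaster held that the cost of the small ring would remain. The barrier was therefore expected to be high.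

Now to what the calculation gives for the geometry. It finds that the path runs in one stage, and the saddle point has a single imaginary frequency of 465i cm-1. The calculation places C2-N5 at 2.21 Å at the transition state, against C2-N5 at 1.52 Å at the product end of the path. A word on definitions is needed here: by bond order is meant the Wiberg bond order in the IAO basis, by charge the IAO charge, at B3LYP-D3(BJ)/def2-SVP. The calculation gives a bond order of 0.41 for C2-N5 at the transition state, and on that scale C2-N5 has covered 42% of the way to its product bond order. Around the ring it gives a bond order of 1.31 for C2-N7, a bond order of 1.41 for C4-N7 and a bond order of 1.23 for C4-N5. For the two atoms that join, the calculation gives a charge of 0.21 e on C2 at the reactant end of the path and a charge of -0.40 e on N5. At the saddle point it gives a charge of 0.29 e on C2 at the transition state and a charge of -0.46 e on N5.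

The next question is how high the saddle point lies. For the energies, the level is ωB97M-V/def2-TZVP//B3LYP-D3(BJ)/def2-SVP in the gas phase and the energies are given in electronic energy, unless something else is named; a barrier is counted from the minimum at the reactant end of the path. The calculation shows that on this one geometry the barrier in electronic energy above the minimum at the reactant end of the path in the gas phase comes to 47.5 kcal/mol at B3LYP-D3(BJ)/def2-SVP, 51.3 kcal/mol at M06-2X/def2-TZVP and 48.7 kcal/mol at ωB97M-V/def2-TZVP. For the closure as a whole it gives a reaction energy of 7.5 kcal/mol in electronic energy between the minima at the two ends of the path at ωB97M-V/def2-TZVP//B3LYP-D3(BJ)/def2-SVP in the gas phase.

The guesses can now be taken one by one. On the height of the climb, the blind forecast of 37.0 kcal/mol for the barrier in electronic energy above the minimum at the reactant end of the path at ωB97M-V/def2-TZVP//B3LYP-D3(BJ)/def2-SVP in the gas phase came out 11.7 kcal/mol too low. On the length of the new bond, the blind forecast of 1.95 Å for C2-N5 at the transition state came out 0.26 Å too short. On the look of the saddle point, the blind forecast that the transition state would be late does not hold: this is a central transition state.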